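Three bonds are at stake in `C[Si](C)(C)[C:2]#[CH:8].C[S:6][OH:9]>>C[Si](C)(C)[C:2](=[CH2:8])[S@:6](C)=[O:9]`: C8-H9 forms, C2-S6 forms and O9-H9 breaks. Now read off what is bonded to what. C2 carries the trimethylsilyl group, and C8 is the alkyne carbon that bears a hydrogen. S6 carries a methyl group and is joined to O9, which holds H9. What becomes of H9? It leaves O9 and ends on C8, while S6 ends on C2. C8-C2 is drawn triple on the left and double on the right, and on the right sulfur and oxygen are drawn doubly bonded. The step drawn here, read from left to right, is a syn addition of a sulfenic acid to an alkyne over five centres, giving the vinyl sulfoxide.

Where do the geometries come from? The saddle point and the minima on both sides were optimised at B3LYP-D3(BJ)/def2-SVP, and each other level you meet today is a single point on those same geometries. That leaves two open questions. How far does the barrier differ from level to level for this one saddle point? Does every level shift it the same way? One convention comes in here: here the level is B3LYP-D3(BJ)/def2-SVP in the gas phase, energies are told in electronic energy and a barrier is measured from the separated molecules, save where something else is named.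

Take the three other levels in turn, starting with the shifts. Begin with the first of them: in electronic energy in the gas phase, the change from B3LYP-D3(BJ)/def2-SVP to M06-2X/6-31G(d)//B3LYP-D3(BJ)/def2-SVP raises the barrier, counted from the separated molecules, by 7.5 kcal/mol. The second level carries that same functional on another basis set: in electronic energy in the gas phase, the change from B3LYP-D3(BJ)/def2-SVP to M06-2X/def2-TZVP//B3LYP-D3(BJ)/def2-SVP raises the barrier, counted from the separated molecules, by 8.4 kcal/mol. The third level brings a different functional: in electronic energy in the gas phase, the change from B3LYP-D3(BJ)/def2-SVP to PBE0-D3(BJ)/def2-TZVP//B3LYP-D3(BJ)/def2-SVP moves the barrier, counted from the separated molecules, by 0.7 kcal/mol: the two values count as about the same.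

You have the shifts; what are the values themselves? The list opens with the level of the geometry and then takes the others in the order you have just met. On the geometries optimised at B3LYP-D3(BJ)/def2-SVP, the saddle point's and those of the minima on both sides, the barrier in electronic energy above the separated molecules in the gas phase comes to 6.7 kcal/mol at B3LYP-D3(BJ)/def2-SVP, 14.2 kcal/mol at M06-2X/6-31G(d), 15.1 kcal/mol at M06-2X/def2-TZVP and 6.0 kcal/mol at PBE0-D3(BJ)/def2-TZVP.

Now the two ends of the path. How do the two sides compare, with `C#C[Si](C)(C)C` and `CSO` on the left and `C=C([S@](C)=O)[Si](C)(C)C` on the right? The calculation finds a reaction energy that comes to -23.3 kcal/mol between the separate, relaxed molecules of the two sides, in electronic energy at B3LYP-D3(BJ)/def2-SVP in the gas phase. Next in the same order stands a reaction energy that comes to -21.6 kcal/mol between the separate, relaxed molecules of the two sides, in electronic energy at M06-2X/6-31G(d)//B3LYP-D3(BJ)/def2-SVP in the gas phase. Then you have a reaction energy that comes to -23.1 kcal/mol between the separate, relaxed molecules of the two sides, in electronic energy at M06-2X/def2-TZVP//B3LYP-D3(BJ)/def2-SVP in the gas phase. The list closes with a reaction energy that comes to -32.1 kcal/mol between the separate, relaxed molecules of the two sides, in electronic energy at PBE0-D3(BJ)/def2-TZVP//B3LYP-D3(BJ)/def2-SVP in the gas phase.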